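Notes to self on this rearrangement, `OC[C@H:1]([CH2:9][CH:7]=[CH2:6])[CH:8]=[CH2:5]>>OC/[CH:1]=[CH:8]\[CH2:5][CH2:6][CH:7]=[CH2:9]`. Start with what the drawing of `OC[C@H:1]([CH2:9][CH:7]=[CH2:6])[CH:8]=[CH2:5]` shows. C1 is a stereocentre with three carbon groups on it: the hydroxymethyl group, a vinyl group made of C8 and C5, and an allyl group that begins with the methylene C9 and goes on to C7 and C6. Nothing else sits on the reacting carbons. C5 and C6 are both terminal methylene ends of double bonds.

Now the bonds. C6-C5 forms between the two alkene ends. C9-C1 breaks. C8-C5 drops to a single bond and C6-C7 drops to a single bond. C1-C8 rises to a double bond and C7-C9 rises to a double bond. In the product `OC/[CH:1]=[CH:8]\[CH2:5][CH2:6][CH:7]=[CH2:9]` the hydroxymethyl group stands on the inner alkene, drawn cis to the chain, and C9 has become a terminal methylene. At the transition state the reacting atoms form a ring of six atoms, and its shape is a chair.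

What would one say from the structures alone? The forecaster reasoned that the hydroxymethyl group is a plain alkyl-type substituent that should give the shift no special help, so it expected a barrier typical of an unactivated thermal shift of this kind. The forecaster thought that the substituent on C1 would weaken C9-C1 slightly, so the breaking was expected to change before the forming of C6-C5. The forecaster judged the step to be mildly exothermic, so the transition state should be central. One saddle and a path in one stage were expected for a six-electron shift around the ring.

Two conventions before any numbers. For the energies, barriers are counted from the minimum at the reactant end of the path; unless something else is named they are given in electronic energy, in the gas phase, at B3LYP-D3(BJ)/def2-SVP. For the bonding, the charges are IAO charges and the bond orders are of Wiberg's kind, in the IAO basis.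

Walk along the path from the reactant end, watching the gap between the alkene ends and the bond from C1 to the methylene. Near the start, 4% into the stretch of the path in which the bonds change, the electronic energy at B3LYP-D3(BJ)/def2-SVP in the gas phase stands at 10.6 kcal/mol above the minimum at the reactant end of the path; C6-C5 is 2.57 Å long (bond order 0.06), C9-C1 is 1.61 Å long (0.92).

Next thing to look for is the top. On its place, the transition state lies at 51% of the stretch of the path in which the bonds change. The climb to it comes out as a barrier of 31.2 kcal/mol in electronic energy above the minimum at the reactant end of the path at B3LYP-D3(BJ)/def2-SVP in the gas phase. A single-point energy on the same geometry yields a barrier of 37.4 kcal/mol in electronic energy above the minimum at the reactant end of the path at ωB97M-V/def2-TZVP//B3LYP-D3(BJ)/def2-SVP in the gas phase. The blind forecast of 33.0 kcal/mol for the barrier in electronic energy above the minimum at the reactant end of the path at B3LYP-D3(BJ)/def2-SVP in the gas phase came out 1.8 kcal/mol too high, which counts as a hit.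

Past the top, look at the same two distances again on the product side. There, 74% into the stretch of the path in which the bonds change, the electronic energy at B3LYP-D3(BJ)/def2-SVP in the gas phase stands at 23.8 kcal/mol above the minimum at the reactant end of the path; C6-C5 is 1.84 Å long (bond order 0.77), C9-C1 is 2.32 Å long (0.19).

How do the two sigma bonds stand against each other? For the new bond, C6-C5 reaches half of its change at 53% of the stretch of the path in which the bonds change. For the old one, C9-C1 reaches half of its change at 49% of that stretch. Now the sequence: the blind forecast that C9-C1 would change before C6-C5 along the path stays open: the calculation does not settle it.

As to where the saddle sits between the two ends, the forecast that the transition state would be central holds: judged by how far the bond changes have come, the transition state is central.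

The forecast that the path would run in one stage holds: the path has a single stage.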